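`CC(C)[C:4](C)=[C:9]=O.CC(C)[CH:1]=[O:6]>>CC(C)[C@:4]1(C)[C:9](=O)[O:6][C@@H:1]1C(C)C`

`CC(C)[C:4](C)=[C:9]=O.FC(F)(F)[CH:1]=[O:6]>>CC(C)[C@:4]1(C)[C:9](=O)[O:6][C@@H:1]1C(F)(F)F`

The pair shown is made of two reactions of a single class: from left to right as drawn, a [2+2] cycloaddition of a ketene with a carbonyl compound to a beta-lactone each time.

The isopropyl member and the trifluoromethyl member share one ketene on the left-hand side, `CC(C)[C:4](C)=[C:9]=O`, in which C4 carries a methyl group and an isopropyl group and is doubly bonded to C9, and C9 is doubly bonded to its oxygen. Its partner is an aldehyde, with C1 bearing one hydrogen and doubly bonded to O6: `CC(C)[CH:1]=[O:6]` in the isopropyl member, `FC(F)(F)[CH:1]=[O:6]` in the trifluoromethyl member. The right-hand side of each reaction is a single molecule, a beta-lactone: `CC(C)[C@:4]1(C)[C:9](=O)[O:6][C@@H:1]1C(C)C` in the isopropyl member, `CC(C)[C@:4]1(C)[C:9](=O)[O:6][C@@H:1]1C(F)(F)F` in the trifluoromethyl member. Its ring has four atoms. Around that ring, C4 is bonded to C9, C9 to O6, O6 to C1, and C1 to C4. In both members, C4-C1 forms and C9-O6 forms, C4-C9 drops to a single bond, and C1-O6 drops to a single bond. The one group that is changed is the substituent on C1: an isopropyl group in the isopropyl member, a trifluoromethyl group in the trifluoromethyl member. On each side this group sits directly on C1, an atom whose bonds change: on the left-hand side C1 is the aldehyde carbon, on the right-hand side a ring atom bonded to C4 and O6.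

What is compared throughout is the reaction energy at B3LYP-D3(BJ)/def2-SVP in the gas phase; which member has the lower, that is the more negative, reaction energy is said only for differences above 1.0 kcal/mol; right-hand side less left-hand side, taken between the separate, relaxed molecules of the two sides: that is either member's reaction energy; the structures of reactants and products were optimised once, at B3LYP-D3(BJ)/def2-SVP, and their harmonic frequencies come from that level too; a molecule's zero-point-corrected energy takes in, beside the electronic energy, the energy that its harmonic vibrations keep at absolute zero. In electronic energy the reaction energy of the isopropyl member is -31.8 kcal/mol and that of the trifluoromethyl member -40.7 kcal/mol; the difference comes to 8.9 kcal/mol, and the lower value belongs to the trifluoromethyl member. The isopropyl member's reaction energy in the zero-point-corrected energy amounts to -26.9 kcal/mol, the trifluoromethyl member's to -36.0 kcal/mol; the two differ by 9.1 kcal/mol, with the trifluoromethyl member the lower. The difference, the trifluoromethyl member's reaction energy less the isopropyl member's, is itself a reaction energy: that of a formal exchange, the trifluoromethyl member's reaction run forwards and the isopropyl member's run backwards. On going from electronic energy to the zero-point-corrected energy the reaction energy of the isopropyl member shifts by +4.9 kcal/mol, the one of the trifluoromethyl member by +4.7 kcal/mol; the difference reads -8.9 kcal/mol in electronic energy and -9.1 kcal/mol in the zero-point-corrected energy and so changes by 0.2 kcal/mol. Within the class (461 counted pairs from 357 reactions), one reaction energy shifts by 4.8 kcal/mol and a pair's difference by 0.2 kcal/mol (median sizes); in eight pairs out of ten the difference changes by 0.4 kcal/mol at most; for the 393 pairs that can be ranked in electronic energy, the ranking in the zero-point-corrected energy is the same in 388, reversed in none and too close to call in 5; this pair is part of that count. For one more pair from the class, take the difference as it stands in electronic energy and use that value in the zero-point-corrected energy: eight pairs out of ten stay within 0.4 kcal/mol; of the 393 ranked pairs the ranking survives in 388; single reaction energies are shifted at least twice as much, 4.8 kcal/mol against 0.2 kcal/mol in the median; the 0.4 kcal/mol reflects how the differences scatter, not how accurate the harmonic treatment is. Held against that rule, this pair's difference changes by 0.2 kcal/mol, within the rule's 0.4 kcal/mol; in electronic energy as in the zero-point-corrected energy, the lower reaction energy belongs to the trifluoromethyl member.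

How often such an estimate holds was counted on some computed cases of the class; for further cases it may hold less often.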